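How high is the barrier of this shift, and which of the numbers quoted for it deserves the name?

Start with the drawing: `CO[C:6](=O)[C@:8]1(C)[CH:2]=[CH:9][C:5](C#N)=[CH:4]1>>CO[C:6](=O)[C@@H:4]1[C:8](C)=[CH:2][CH:9]=[C:5]1C#N`. The ring has five atoms. In the reactant, C8 carries a methyl group and the ester group, bound through its carbon C6. Its neighbour C4 bears one hydrogen and is double-bonded to C5, which carries the cyano group. Reading across, C6-C4 forms and C6-C8 breaks. C8-C2 rises to a double bond, and C5-C9 rises to a double bond. C4-C5 drops to a single bond, and C9-C2 drops to a single bond.

The step drawn here, read from left to right, is a [1,5]-sigmatropic shift of an acyl group around a cyclopentadiene ring.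

From these structures alone, one would expect a carbonyl group to migrate readily. The forecaster argued that the empty carbonyl orbital would accept electron density from the ring. The forecaster expected the cyano group to ease the climb mildly by stabilising charge on the ring. The forecaster judged that the methyl group would gain from sitting on an alkene carbon. It expected an eased barrier and a step that runs downhill.

Now for the numbers: what follows is electronic energy at ωB97M-V/def2-TZVP on geometries from B3LYP-D3(BJ)/def2-SVP in the gas phase, with each barrier counted from the reactant at its lowest located minimum, wherever nothing else is named. The saddle point lies at a barrier of 28.5 kcal/mol in electronic energy above the reactant at its lowest located minimum at ωB97M-V/def2-TZVP//B3LYP-D3(BJ)/def2-SVP in the gas phase. The blind forecast of 24.0 kcal/mol for the barrier in electronic energy above the reactant at its lowest located minimum at ωB97M-V/def2-TZVP//B3LYP-D3(BJ)/def2-SVP in the gas phase came out 4.5 kcal/mol too low.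

That is only the first of several kinds of energy. With zero-point energy in the count, the calculation arrives at a barrier of 27.2 kcal/mol in electronic energy with zero-point energy above the reactant at its lowest located minimum at ωB97M-V/def2-TZVP//B3LYP-D3(BJ)/def2-SVP in the gas phase.

The enthalpy of activation is the heat content of the saddle point minus that of the reactant, with zero-point and thermal vibrational energy included. Here the climb comes to a barrier of 27.1 kcal/mol in enthalpy above the reactant at its lowest located minimum at ωB97M-V/def2-TZVP//B3LYP-D3(BJ)/def2-SVP in the gas phase.

Free energy is the next kind, and the harmonic treatment yields a barrier of 28.6 kcal/mol in free energy (harmonic, 1 atm) above the reactant at its lowest located minimum at ωB97M-V/def2-TZVP//B3LYP-D3(BJ)/def2-SVP in the gas phase. Handling the low modes after Grimme yields a barrier of 27.7 kcal/mol in free energy (low modes after Grimme, 1 atm) above the reactant at its lowest located minimum at ωB97M-V/def2-TZVP//B3LYP-D3(BJ)/def2-SVP in the gas phase. The standard state comes next: the harmonic treatment reaches a barrier of 28.6 kcal/mol in free energy (harmonic, 1 M) above the reactant at its lowest located minimum at ωB97M-V/def2-TZVP//B3LYP-D3(BJ)/def2-SVP in the gas phase, and the Grimme treatment reaches a barrier of 27.7 kcal/mol in free energy (low modes after Grimme, 1 M) above the reactant at its lowest located minimum at ωB97M-V/def2-TZVP//B3LYP-D3(BJ)/def2-SVP in the gas phase.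

From where does the count start? The reactant is a single molecule, so there are no separated partners to consider. The path still has a minimum of its own at its reactant end, and counting from there leaves a barrier of 28.5 kcal/mol in electronic energy above the minimum at the reactant end of the path at ωB97M-V/def2-TZVP//B3LYP-D3(BJ)/def2-SVP in the gas phase.

Where does the step lead? The path has a reaction energy that comes to -3.8 kcal/mol in electronic energy between the minima at the two ends of the path at ωB97M-V/def2-TZVP//B3LYP-D3(BJ)/def2-SVP in the gas phase. The geometry level has a reaction energy that comes to -5.6 kcal/mol in electronic energy between the minima at the two ends of the path at B3LYP-D3(BJ)/def2-SVP in the gas phase. The conformer search has a reaction energy that comes to -4.7 kcal/mol in electronic energy between the reactant and the product, each at its lowest located minimum at ωB97M-V/def2-TZVP//B3LYP-D3(BJ)/def2-SVP in the gas phase. The blind forecast of -4.0 kcal/mol for the reaction energy in electronic energy between the reactant and the product, each at its lowest located minimum at ωB97M-V/def2-TZVP//B3LYP-D3(BJ)/def2-SVP in the gas phase came out 0.7 kcal/mol too high, which counts as a hit.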